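Notes to self on this pair. Start from the drawing. The isopropyl member has `CC(C)/[CH:3]=[S+:7]/[O-:1]`, the cyclobutyl member has `[O-:1]/[S+:7]=[CH:3]/C1CCC1`, and both meet `[CH:9]#[C:2]C(F)(F)F`. C3 carries one hydrogen, the varied group and the double bond to S7, and S7 carries O1. On the alkyne, C2 bears the trifluoromethyl group and C9 bears a hydrogen. C3-C2 and O1-C9 form, which closes a ring of C3, S7, O1, C9 and C2, as in `CC(C)[C@H:3]1[S:7][O:1][CH:9]=[C:2]1C(F)(F)F`. As drawn, C3-S7 drops to a single bond and the C2-C9 triple bond becomes a double bond. The one change sits directly on C3, an atom that gains a bond.

The forecaster reasoned that both groups would count as secondary alkyl groups and would donate almost identically into the dipole. The forecaster pictured the cyclobutyl ring tying its arms back from C3, while the isopropyl methyl groups would fan out near C2. The forecaster concluded that the cyclobutyl group would meet slightly less resistance as C3 turns tetrahedral. It expected a gap too small to tell the two barriers apart.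

Unless something else is named, an energy here is an electronic energy at ωB97M-V/def2-TZVP on geometries from B3LYP-D3(BJ)/def2-SVP in the gas phase, and a barrier is counted from the separated molecules. On the two barriers side by side: the blind forecast that the two barriers would come out about the same does not hold: the barrier in electronic energy above the separated molecules at ωB97M-V/def2-TZVP//B3LYP-D3(BJ)/def2-SVP in the gas phase for the cyclobutyl member, 17.5 kcal/mol, is higher than that for the isopropyl member, 16.2 kcal/mol. The blind forecast of 0.5 kcal/mol for the gap between the two barriers in electronic energy above the separated molecules at ωB97M-V/def2-TZVP//B3LYP-D3(BJ)/def2-SVP in the gas phase came out 0.8 kcal/mol too small. Going from isopropyl to cyclobutyl on C3, the barrier in electronic energy above the separated molecules at ωB97M-V/def2-TZVP//B3LYP-D3(BJ)/def2-SVP in the gas phase of the cyclobutyl member lies 1.3 kcal/mol above that of the isopropyl member.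

Now the transition states, with one convention to fix: by bond order is meant the Wiberg bond order in the IAO basis, by charge the IAO charge, at B3LYP-D3(BJ)/def2-SVP. The changed group sits on C3. The bond to ask about next is C3-C2, and its partner across the ring is O1-C9. At the transition state of the isopropyl member, O1-C9 and C3-C2 are about equally far along. At the transition state of the cyclobutyl member, O1-C9 and C3-C2 are about equally far along. Where does each saddle point stand on its path? The transition state is early in both members. For the remaining measures at the saddle point, the two members are about the same in the mean share of their change in bond order that the two forming bonds have made, the charge on C3, the charge on O1, the charge on C2, the charge on C9 and the synchronicity, all at the transition state.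

Where the step ends: the reaction energy in electronic energy between the separate, relaxed molecules of the two sides at ωB97M-V/def2-TZVP//B3LYP-D3(BJ)/def2-SVP in the gas phase for the isopropyl member, -61.2 kcal/mol, and that for the cyclobutyl member, -60.9 kcal/mol, are about the same. One last pair of barriers to keep in these notes: the barrier in electronic energy above the separated molecules at B3LYP-D3(BJ)/def2-SVP in the gas phase for the isopropyl member, 5.0 kcal/mol, is lower than that for the cyclobutyl member, 6.2 kcal/mol.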